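Start with what sits on the reacting atoms. The first partner, `C/[N+:7]([CH2-:4])=[CH:2]/[C:8](C)=O`, carries an acetyl group on C2, joined through C8, and a methyl group on N7, while C4 has only hydrogens on it. The second partner, `CO[C:1](C)=[CH2:3]`, has a methoxy group and a methyl group on C1, and C3 is a bare methylene end. That gives one end of each partner with groups on it and one end without.

Two new carbon-carbon bonds have to form, and the ends can pair in two ways. In the first pairing, C2-C3 forms and C4-C1 forms, which keeps the two substituted carbons C1 and C2 apart: `C/[N+:7]([CH2-:4])=[CH:2]/[C:8](C)=O.CO[C:1](C)=[CH2:3]>>CO[C@@:1]1(C)[CH2:4][N:7](C)[C@H:2]([C:8](C)=O)[CH2:3]1`. In the second pairing, C2-C1 forms and C4-C3 forms, which puts those two carbons side by side in the product: `C/[N+:7]([CH2-:4])=[CH:2]/[C:8](C)=O.CO[C:1](C)=[CH2:3]>>CO[C@:1]1(C)[C@@H:2]([C:8](C)=O)[N:7](C)[CH2:4][CH2:3]1`. In both pairings C1-C3 and C2-N7 drop to single bonds. Each product as drawn holds a five-membered ring with one nitrogen in it.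

Each pairing also comes in two shapes, exo and endo. In the exo form the methyl group on the alkene points away from the middle atom of the dipole, and in the endo form it points to that atom's side. The endo forms lead to `CO[C@]1(C)C[C@H](C(C)=O)N(C)C1` for the apart pairing and `CO[C@]1(C)CCN(C)[C@@H]1C(C)=O` for the bonded one. That makes four paths from the same two molecules.

What should one guess from the drawings alone? The forecaster reasoned that the filled orbital of the alkene would meet the empty orbital of its partner. The forecaster reasoned that the acetyl group would draw that empty orbital onto C2 (probably a mistake, as this group should leave that orbital larger on C4) and that the methoxy group would push filled density onto C3. On that reasoning, C2 and C3 would then pair up. The forecaster argued that a bond between C1 and C2 would pack the methoxy, methyl and acetyl groups into one corner of the ring. The forecaster expected that both apart paths would lie below both bonded paths. Among the apart paths, the endo form should gain an attraction between the alkene and the carbonyl, and it should lie below the exo form. Among the bonded paths, the endo form would press the acetyl group against the groups on C1, and the exo form would escape this and lie below it.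

Here the level is ωB97M-V/def2-TZVP//B3LYP-D3(BJ)/def2-SVP in the gas phase, energies are told in electronic energy and a barrier is measured from the separated molecules, save where something else is named. The blind forecast that the barriers would rise in the order the endo substituted carbons apart path, the exo substituted carbons apart path, the exo substituted carbons bonded path and the endo substituted carbons bonded path does not hold: in rising order of the barrier in electronic energy above the separated molecules at ωB97M-V/def2-TZVP//B3LYP-D3(BJ)/def2-SVP in the gas phase: the endo substituted carbons bonded path, 9.2 kcal/mol, and the exo substituted carbons bonded path, 10.0 kcal/mol, about the same; the endo substituted carbons apart path, 12.7 kcal/mol, and the exo substituted carbons apart path, 13.6 kcal/mol, about the same.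

Now to the ring closing itself, path by path. Bond orders are Wiberg bond orders in the IAO basis, at B3LYP-D3(BJ)/def2-SVP. Take the apart pairing in its exo form, where the optimised structure has lengths of 2.43 Å for C2-C3 and 2.23 Å for C4-C1 at the transition state of the exo substituted carbons apart path and a synchronicity of 0.85 at the transition state of the exo substituted carbons apart path. On average the two forming bonds stand at 33% of their change in bond order at the transition state of the exo substituted carbons apart path.

The bonded pairing in its exo form shows lengths of 2.96 Å for C2-C1 and 2.05 Å for C4-C3 at the transition state of the exo substituted carbons bonded path, with a synchronicity of 0.47 at the transition state of the exo substituted carbons bonded path. On average the two forming bonds stand at 30% of their change in bond order at the transition state of the exo substituted carbons bonded path, and at the transition state of the exo substituted carbons bonded path, C2-C1 is less advanced than C4-C3.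

Back to the apart pairing, now in its endo form, the calculation has lengths of 2.43 Å for C2-C3 and 2.12 Å for C4-C1 at the transition state of the endo substituted carbons apart path and a synchronicity of 0.81 at the transition state of the endo substituted carbons apart path. On average the two forming bonds stand at 37% of their change in bond order at the transition state of the endo substituted carbons apart path.

The bonded pairing in its endo form comes to lengths of 2.80 Å for C2-C1 and 2.05 Å for C4-C3 at the transition state of the endo substituted carbons bonded path, with a synchronicity of 0.52 at the transition state of the endo substituted carbons bonded path. On average the two forming bonds stand at 32% of their change in bond order at the transition state of the endo substituted carbons bonded path, and at the transition state of the endo substituted carbons bonded path, C2-C1 is less advanced than C4-C3. For where these saddle points stand on the way to product, the transition state is early in all four paths.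

Now the barriers, pair by pair. Within the bonded pairing, the barrier in electronic energy above the separated molecules at ωB97M-V/def2-TZVP//B3LYP-D3(BJ)/def2-SVP in the gas phase of the endo substituted carbons bonded path and that of the exo substituted carbons bonded path lie 0.8 kcal/mol apart, which counts as about the same. The endo substituted carbons bonded path and the exo substituted carbons bonded path lie too close to name a winner. Across the two pairings in the endo form, the barrier in electronic energy above the separated molecules at ωB97M-V/def2-TZVP//B3LYP-D3(BJ)/def2-SVP in the gas phase of the endo substituted carbons apart path lies 3.5 kcal/mol above that of the endo substituted carbons bonded path. Setting the exo apart path beside the endo bonded path, the barrier in electronic energy above the separated molecules at ωB97M-V/def2-TZVP//B3LYP-D3(BJ)/def2-SVP in the gas phase of the exo substituted carbons apart path lies 4.4 kcal/mol above that of the endo substituted carbons bonded path. All four paths together span a range of 4.4 kcal/mol between the lowest and the highest value of the barrier in electronic energy above the separated molecules at ωB97M-V/def2-TZVP//B3LYP-D3(BJ)/def2-SVP in the gas phase in the series.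

What about the products? In rising order of the reaction energy in electronic energy between the separate, relaxed molecules of the two sides at ωB97M-V/def2-TZVP//B3LYP-D3(BJ)/def2-SVP in the gas phase: the endo substituted carbons apart path, -51.6 kcal/mol; the endo substituted carbons bonded path, -50.2 kcal/mol, and the exo substituted carbons bonded path, -50.2 kcal/mol, and the exo substituted carbons apart path, -50.0 kcal/mol, about the same.

The method used for the geometries gives barriers of its own, and a reader can set them beside those above. For the exo forms it comes to a 9.0 kcal/mol barrier in electronic energy above the separated molecules at B3LYP-D3(BJ)/def2-SVP in the gas phase on the exo substituted carbons apart path and a 2.8 kcal/mol barrier in electronic energy above the separated molecules at B3LYP-D3(BJ)/def2-SVP in the gas phase on the exo substituted carbons bonded path. For the endo forms it comes to a 7.7 kcal/mol barrier in electronic energy above the separated molecules at B3LYP-D3(BJ)/def2-SVP in the gas phase on the endo substituted carbons apart path and a 2.7 kcal/mol barrier in electronic energy above the separated molecules at B3LYP-D3(BJ)/def2-SVP in the gas phase on the endo substituted carbons bonded path.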